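Which groups sit on or next to the reacting atoms of `Fc1ccccc1[C:7]#[N+:2][S-:9].FC(F)[C:6]#[CH:3]>>Fc1ccccc1-[c:7]1[n:2][s:9][c:6](C(F)F)[cH:3]1`?

On the left stand two molecules. In the nitrile sulfide, an ortho-fluorophenyl ring is attached through one of its ring carbons to C7, and C7 is joined by a triple bond to N2, which carries a formal positive charge. N2 is bonded to S9, which carries a formal negative charge and ends the chain. In the alkyne, C3 and C6 are the two carbons of the triple bond: C3 bears one hydrogen, and C6 bears a difluoromethyl group.

The step drawn here, read from left to right, is a 1,3-dipolar cycloaddition of a nitrile sulfide to an alkyne.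

Which atoms meet? The chain of C7, N2 and S9 has C7 and S9 as its ends, and each end takes one carbon of the alkyne. Two bonds form: C7-C3 and S9-C6. The carbon with the aryl group is thus joined to the carbon with the hydrogen, and the sulfur to the carbon with the difluoromethyl group. N2 takes on no new partner and remains between C7 and S9.

What becomes of the two triple bonds? C7-N2 and C3-C6 stand as triple bonds on the left and as ring bonds on the right.

What is new in the product, `Fc1ccccc1-[c:7]1[cH:3][c:6](C(F)F)[s:9][n:2]1`? It holds a five-membered ring of carbon, nitrogen and sulfur atoms. The aryl group now stands on C7, the difluoromethyl group on C6, and the hydrogen on C3, which lies between C6 and C7.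

The geometries come from B3LYP-D3(BJ)/def2-SVP; the barriers, electronic energies in the gas phase, count from the separated molecules. This step's barrier is 9.8 kcal/mol at M06-2X/def2-TZVP and 8.3 kcal/mol at ωB97M-V/def2-TZVP: it moves by -1.5 kcal/mol. Eight of ten of the 298 steps of its class computed alike show a move between -2.5 kcal/mol and -1.2 kcal/mol, with a median of -1.8 kcal/mol: this step lies inside that span. A next step of this class computed alike: its barrier at M06-2X/def2-TZVP plus the class's median, give or take 0.7 kcal/mol, is what to expect at ωB97M-V/def2-TZVP: it held in eight of ten or more of these steps. This step's own sum, 8.0 kcal/mol, misses its barrier at ωB97M-V/def2-TZVP by 0.3 kcal/mol: within the allowance.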